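Two bonds have to be made and one broken in this step: `[H]/[N:7]=[CH:6]/[CH:5]=[C:1](/C)[NH2:10].C=[CH:4]C>>C=[C:4](C)[C:1](C)(/[CH:5]=[CH:6]\[NH2:7])[NH2:10]`. C1-C4 and N7-H4 form, and C4-H4 breaks. Along the chain of `[H]/[N:7]=[CH:6]/[CH:5]=[C:1](/C)[NH2:10]`, N7-C6 drops to a single bond, C5-C6 rises to a double bond and C1-C5 drops to a single bond. H4 starts on C4, an atom of `C=[CH:4]C`, and ends on N7. In the product `C=[C:4](C)[C:1](C)([NH2:10])/[CH:5]=[CH:6]\[NH2:7]`, C1 carries its methyl group, its amino group, C4 and C5. Six of the seven named atoms form a ring at the saddle point, and a bond that changes only in its computed order, C1-N10, lies outside it.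

The saddle point and the minima on both sides were optimised at B3LYP-D3(BJ)/def2-SVP in the gas phase, and every other level here is a single point on those geometries. How high does the saddle point stand at the geometry's own level? What do the other levels give for this same saddle point, and by how much does each of their numbers differ from the one at the geometry's own level?

For all that comes next, energies are given in electronic energy at B3LYP-D3(BJ)/def2-SVP in the gas phase, unless something else is named, and a barrier is counted from the separated molecules. The calculation gives a barrier in electronic energy above the separated molecules at B3LYP-D3(BJ)/def2-SVP in the gas phase that comes to 42.6 kcal/mol. The single point that keeps the same basis set returns a barrier in electronic energy above the separated molecules at B3LYP/def2-SVP//B3LYP-D3(BJ)/def2-SVP in the gas phase that comes to 51.8 kcal/mol.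

Two further single points share a different basis set. One of them returns a barrier in electronic energy above the separated molecules at M06-2X/def2-TZVP//B3LYP-D3(BJ)/def2-SVP in the gas phase that comes to 46.9 kcal/mol. The other yields a barrier in electronic energy above the separated molecules at ωB97M-V/def2-TZVP//B3LYP-D3(BJ)/def2-SVP in the gas phase that comes to 47.9 kcal/mol.

How far does each single point stand from the geometry's own level? The shifts come in the same order as the barriers. For the level with the same basis set, in electronic energy in the gas phase, the change from B3LYP-D3(BJ)/def2-SVP to B3LYP/def2-SVP//B3LYP-D3(BJ)/def2-SVP raises the barrier, counted from the separated molecules, by 9.2 kcal/mol. Next, in electronic energy in the gas phase, the change from B3LYP-D3(BJ)/def2-SVP to M06-2X/def2-TZVP//B3LYP-D3(BJ)/def2-SVP raises the barrier, counted from the separated molecules, by 4.3 kcal/mol. Finally, in electronic energy in the gas phase, the change from B3LYP-D3(BJ)/def2-SVP to ωB97M-V/def2-TZVP//B3LYP-D3(BJ)/def2-SVP raises the barrier, counted from the separated molecules, by 5.3 kcal/mol.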